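`[H]/N=[CH:4]/[CH:3](N)[C:1](=O)[OH:6]`

Notes to self on a four-centre fragmentation. The ring of reacting atoms at the saddle point has four members: C1, C3, C4 and O6. Everything that changes in this step happens between these atoms.

Start from the reactant, `[H]/N=[CH:4]/[CH:3](N)[C:1](=O)[OH:6]`. C3 is the central carbon. It carries an amino group, the imine carbon C4 and the acid carbon C1. O6 is the hydroxyl oxygen on C1. The whole step is `[H]/N=[CH:4]/[CH:3](N)[C:1](=O)[OH:6]>>N[CH:3]=[C:1]=O.[H]/N=[CH:4]/[OH:6]`.

Reading the products back against the reactant: the hydroxyl group moves from the acid carbon to the imine carbon. C4-O6 forms. C3-C4 breaks, and C1-O6 breaks as well. C3-C1 rises to a double bond, which leaves the aminoketene `NC=C=O`. The other fragment, `[H]/N=[CH:4]/[OH:6]`, takes C4 with its imine nitrogen and the migrated hydroxyl group. One molecule goes in and two come out.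

The saddle point and the minima on both sides of it were optimised at B3LYP-D3(BJ)/def2-SVP in the gas phase. The other two levels are single points on those geometries.

Questions to keep open while reading on. How high is the barrier for a step that breaks two bonds inside such a ring? What does each of the other two levels do to that barrier? How far apart in energy do the two ends of the path lie?

Convention for the energies: barriers are counted from the minimum at the reactant end of the path; unless something else is named they are given in electronic energy, in the gas phase, at B3LYP-D3(BJ)/def2-SVP.

Shifts come ahead of the absolute values, one level after the other. Set against B3LYP-D3(BJ)/def2-SVP, M06-2X/def2-TZVP//B3LYP-D3(BJ)/def2-SVP raises the barrier, counted from the minimum at the reactant end of the path, by 1.5 kcal/mol, both in electronic energy in the gas phase. Set against B3LYP-D3(BJ)/def2-SVP, ωB97M-V/def2-TZVP//B3LYP-D3(BJ)/def2-SVP moves the barrier, counted from the minimum at the reactant end of the path, by 0.1 kcal/mol, which counts as about the same, both in electronic energy in the gas phase.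

Now the barriers themselves, same order of levels: on the geometries optimised at B3LYP-D3(BJ)/def2-SVP, the saddle point's and those of the minima on both sides, the barrier in electronic energy above the minimum at the reactant end of the path in the gas phase comes to 80.5 kcal/mol at B3LYP-D3(BJ)/def2-SVP, 82.0 kcal/mol at M06-2X/def2-TZVP and 80.4 kcal/mol at ωB97M-V/def2-TZVP.

The reaction energies get their own paragraph. With the geometry's own method the calculation finds a reaction energy of 24.8 kcal/mol in electronic energy between the minima at the two ends of the path at B3LYP-D3(BJ)/def2-SVP in the gas phase. Next in the order of levels comes a reaction energy of 28.7 kcal/mol in electronic energy between the minima at the two ends of the path at M06-2X/def2-TZVP//B3LYP-D3(BJ)/def2-SVP in the gas phase. The third entry for my notes is a reaction energy of 29.3 kcal/mol in electronic energy between the minima at the two ends of the path at ωB97M-V/def2-TZVP//B3LYP-D3(BJ)/def2-SVP in the gas phase.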